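Which groups sit at the atoms of the reaction `O=[S@:2]1[CH2:6][C:9](c2ccc(Cl)cc2)=[CH:8][CH2:4][O:5]1>>O=[S:2]=[O:5].Clc1ccc([C:9](=[CH2:6])[CH:8]=[CH2:4])cc1`? The reactant is a six-membered ring in which S2 is joined to O5. S2 is a stereocentre: it carries a doubly bonded oxygen outside the ring and is bonded to the methylene carbon C6. O5 is bonded to the second methylene carbon, C4. Between these two methylene carbons stands the ring's carbon-carbon double bond, C9 to C8. C9 bears the para-chlorophenyl group, and C8 bears one hydrogen.

As drawn, from left to right, this step is a retro-hetero-Diels-Alder loss of sulfur dioxide from a sultine to a diene.

Which bonds are lost? C6-S2 breaks and C4-O5 breaks. These are the two ring bonds that join the sulfur and its ring oxygen to the carbon chain.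

What is new in the products? In sulfur dioxide, O5-S2 rises to a double bond, and S2 now bears two doubly bonded oxygens. In the diene, C6-C9 rises to a double bond, C8-C4 rises to a double bond, and C9-C8 drops to a single bond. C6 and C4 are now its methylene ends.

Both barriers count from the reactant at its lowest located minimum, at B3LYP-D3(BJ)/def2-SVP in the gas phase, with geometries and harmonic frequencies of that level; in this class one molecule passes through the saddle point.

A barrier with zero-point energy is the electronic barrier plus the change in the energy that vibrations retain at absolute zero.

In electronic energy the barrier is 21.0 kcal/mol, with zero-point energy 19.1 kcal/mol: this step's correction comes to -1.9 kcal/mol.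

324 of this class's steps give a median correction of -1.7 kcal/mol; their middle four fifths span -1.9 kcal/mol to -1.5 kcal/mol; the step told here lies at the lower end of that range.

For a further step of the class: its electronic barrier less 1.7 kcal/mol, margin 0.2 kcal/mol: enough in at least four of five counted steps.

Here: 19.3 kcal/mol with the median correction, 19.1 kcal/mol by the calculation: 0.2 kcal/mol apart, inside the margin.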